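Notes to self on the acetyl shift, starting at the reactant end with every bond still as drawn. The reactant is `C[C:8](=O)[C:9](N)(N)[C:1](C)=[CH2:2]`. C9 is the saturated carbon in the middle: it carries two amino groups, the acetyl carbon C8, and the alkene carbon C1. C1 bears a methyl group and is double-bonded to the terminal methylene C2. The product is `C[C:8](=O)[CH2:2][C:1](C)=[C:9](N)N`. There the acetyl group sits on C2, and the double bond lies between C1 and C9, with both amino groups still on C9.

Reading the two drawings against each other gives four changes. C2-C8 forms. C9-C8 breaks. C9-C1 rises to a double bond. C2-C1 drops to a single bond. The atoms involved are C8, C9, C1 and C2, so the reacting atoms close a ring of four at the transition state. The acetyl carbon C8 keeps its oxygen and its methyl group throughout; it only swaps one carbon partner for another across the three-carbon unit.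

Questions to carry along the path. Where in the stretch of bond change does the transition state lie? How long are the old and the new bond to C8 near the top, and what bond orders do they have there? How high is the barrier? Does the path show one stage or several? What is left of the old bond near the product end?

Two conventions for these notes. On the bonding side, the bond orders are of Wiberg's kind, in the IAO basis. On the energy side, unless something else is named, an energy here is an electronic energy at B3LYP-D3(BJ)/def2-SVP in the gas phase, and a barrier is counted from the minimum at the reactant end of the path.

The question of stages gets taken up at the start. The calculation finds that the path has a single stage. As for the place of the saddle point, the calculation finds that the transition state lies at 52% of the stretch of the path in which the bonds change. As a label for it, judged by how far the bond changes have come, the transition state is central.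

Now a look at C8 near the top, caught between its two carbon partners. The thing to check is the pair of distances from C8 and the pair of bond orders that go with them. The calculation finds that 51% into the stretch of the path in which the bonds change, the electronic energy at B3LYP-D3(BJ)/def2-SVP in the gas phase stands at 53.5 kcal/mol above the minimum at the reactant end of the path; C2-C8 is 2.09 Å long (bond order 0.39), C9-C8 is 2.05 Å long (0.37).

For each of the two bonds to C8 there is also a marker of where its own change passes the midpoint. For the old bond, C9-C8 reaches half of its change at 45% of the stretch of the path in which the bonds change. For the new bond, C2-C8 reaches half of its change at 58% of that stretch.

The height itself comes next. For the path's own level the calculation gives a barrier of 53.6 kcal/mol in electronic energy above the minimum at the reactant end of the path at B3LYP-D3(BJ)/def2-SVP in the gas phase. A single-point energy on the same geometries gives a barrier of 58.5 kcal/mol in electronic energy above the minimum at the reactant end of the path at ωB97M-V/def2-TZVP//B3LYP-D3(BJ)/def2-SVP in the gas phase.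

What remains is the far side of the saddle point. The things to look at there are the distance from C8 to its new partner C2, whatever bond order survives between C8 and C9, and the energy that the molecule still holds at that stage. Near the product end, 96% into the stretch of the path in which the bonds change, the electronic energy at B3LYP-D3(BJ)/def2-SVP in the gas phase stands at 21.5 kcal/mol above the minimum at the reactant end of the path; C2-C8 is 1.61 Å long (bond order 0.89), C9-C8 is 2.44 Å long (0.08).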